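Groups beside the moving bond are what I look at first, starting with compound P, `O=C(N[C@H]1CN2CCC1CC2)c1cc2cc[cH:6][c:8](-[c:7]3[c:1]([CH3:3])ccc[cH:2]3)[n:4]2c1`. Around C7-C8 of compound P, C2 bears a hydrogen, C1 bears a methyl group, C6 bears a hydrogen and N4 belongs to a fused ring. The benzene ring is attached through C7 to C8 of an indolizine core, and the far end of that core carries an amide whose nitrogen leads to a quinuclidine cage. The neural network potential OrbMol v2 yielded the energies and coordinates. Next is compound Q, `COc1cccc(F)c1CNc1c[cH:13][c:12](-[c:9]2[cH:10]cc(C)n[c:15]2[CH3:11])[c:16]2nncn12`. Around C9-C12 of compound Q, C10 bears a hydrogen, C15 bears a methyl group, C13 bears a hydrogen and C16 belongs to a fused ring. Here a pyridine ring with a further methyl group on its far side is attached through C9 to C12 of a pyridine fused to a triazole. Well away from the axis, an amine nitrogen links that fused system to a benzyl group carrying methoxy and fluorine. Last comes compound R, `CC1(C)CCC(C)(C)c2c1c[c:19](C)[c:20](-[n:18]1[c:22]3[cH:23]cc(C(=O)O)cc3n[cH:24]1)[cH:21]2`. Around N18-C20 of compound R, C19 bears a methyl group, C21 bears a hydrogen, C22 belongs to a fused ring and C24 bears a hydrogen. This axis runs from a ring nitrogen to a ring carbon: N18 belongs to a benzimidazole with a carboxylic acid on its benzene ring, and C20 sits on the aromatic ring of a tetralin frame, whose saturated ring has paired methyl groups on the carbons attached to that aromatic ring. Each shows a turn around the bond between two aromatic rings, through the plane. Start and end carry the same bonds in all of these, with nothing formed or broken, and only the axis turns. How do the barriers rank across the set?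

Now I walk along each path, keeping the named atoms in view, beginning with the indolizine case. Going through the plane brings C1 of compound P past C6 and C2 past N4. In the starting form the twist about C7-C8 of compound P is about 70°, at the top of the barrier 7°, in the final form about 70°. Where C1 of compound P passes C6, H3···H6 closes to 1.88 Å at the top of the barrier. The triazole-fused case is the next to trace, with the pyridine ring swinging through. Going through the plane brings C15 of compound Q past C13 and C10 past C16. The twist about C9-C12 of compound Q moves from about 50° through 0° at the top of the barrier to about 50°. Where C15 of compound Q passes C13, the nearest approach is H11···H13 at 1.96 Å. The benzimidazole case finishes the walk, with the tetralin frame on the other side of the axis. In the flat form of compound R C22 lines up with C21, and C24 with C19. The twist about N18-C20 of compound R is about 65° in the starting form, 0° at the top of the barrier and about 70° in the final form. At the top of the barrier, where C22 of compound R meets C21, H23···H21 is down to 1.67 Å.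

Time to write down the energies. Energies are gas-phase electronic energy, measured from the starting form. Reading the top of each path, I get a 5.6 kcal/mol barrier for compound Q and a barrier of 11.7 kcal/mol for compound R. The remaining entry in my table is a 20.6 kcal/mol barrier for compound P. A single starting conformer stands behind each barrier. The end of compound P lies at 0.0 kcal/mol against the start, which counts as level. Ranked by rising barrier: compound Q, compound R, compound P. End minus start of compound Q comes to 0.1 kcal/mol, and the two count as level. These molecules differ in more than the groups next to the axis. The end of compound R lies at 0.0 kcal/mol against the start, which counts as level. A single transition state was computed in each molecule, and more may exist. A last line for my notes covers where these energies come from. The potential was trained to match ωB97M-V in def2-TZVPD.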